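Question: for the rearrangement `N[N:8](N[CH:5]=[O:3])[CH:2]=O>>N[N:8]1N[CH:5]1[O:3][CH:2]=O`, how high is the barrier, how long are C2-O3 and N8-C2 at the transition state, and where along the path does that transition state lie?

The forecaster pictured a formyl group handed over within one molecule while a small ring closes. As drawn, the reactant `N[N:8]([CH:2]=O)N[CH:5]=[O:3]` carries one formyl group on N8 and a second one, C5 with its oxygen O3, on the neighbouring nitrogen. In the product `N[N:8]1N[CH:5]1[O:3][CH:2]=O` the formyl carbon C2 sits on O3 as a formate ester, and N8, the neighbouring nitrogen and C5 make a ring of three atoms. Two bonds form, N8-C5 and C2-O3. One bond, N8-C2, breaks. The double bond C5-O3 drops to a single bond. The reacting atoms N8, C5, O3 and C2 make up a ring of four atoms at the saddle point.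

The forecaster reasoned that electrons would run round this ring in one cycle, from the lone pair of N8 toward C5 and on by way of O3 and C2 to N8 again. It reasoned that giving up an amide bond would be expensive, and that closing a small ring holding two nitrogens would be expensive as well. The new ester was thought to pay back only part of this. The amino group on N8 should ease the attack on C5 somewhat, in the forecaster's view, but the cost of the ring would stay. On that reasoning the barrier was expected to be a very large one. The forecaster judged that a product so costly to make would pull the transition state toward itself, so a late transition state was expected. For the two lengths the forecaster argued that an amide bond would stretch reluctantly until the ester bond was almost in place. The breaking N8-C2 bond should then be stretched, yet it should stay the shorter of the two beside the forming C2-O3 contact.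

Now to the calculation, beginning with the geometry. The optimised saddle point has a single imaginary frequency of 349i cm-1, and of the stretching of the three forming and breaking bonds in the imaginary mode, C2-O3 makes up 73%. In that structure one finds C2-O3 measuring 1.83 Å at the transition state, set against C2-O3 measuring 1.34 Å at the product end of the path. On this distance, the blind forecast of 1.95 Å for C2-O3 at the transition state came out 0.12 Å too long, which counts as a hit. The amide bond that is given up starts with N8-C2 measuring 1.39 Å at the reactant end of the path, and the saddle point shows N8-C2 measuring 1.71 Å at the transition state. The forecast of 1.85 Å for N8-C2 came out 0.14 Å too long, which counts as a hit. The ring-closing contact completes the set, with N8-C5 measuring 1.48 Å.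

How far has each bond come? A convention is needed here: charges are IAO charges and bond orders are Wiberg bond orders in the IAO basis, at B3LYP-D3(BJ)/def2-SVP. By this count N8-C5 has made 82% of its change in bond order at the transition state, while C2-O3 has made 40% of its change in bond order. For the bond that is given up, N8-C2 has made 49% of its change in bond order. On average the three forming and breaking bonds stand at 57% of their change in bond order. As to where the saddle point lies on the path, the blind forecast that the transition state would be late does not hold: the transition state is central.

The energy remains, and its convention comes with it: unless something else is named, an energy here is an electronic energy at M06-2X/def2-TZVP on geometries from B3LYP-D3(BJ)/def2-SVP in the gas phase, and a barrier is counted from the minimum at the reactant end of the path. The two ends of the path are separated by a reaction energy of 28.3 kcal/mol in electronic energy between the minima at the two ends of the path at M06-2X/def2-TZVP//B3LYP-D3(BJ)/def2-SVP in the gas phase. The climb from the reactant comes out as a barrier of 65.0 kcal/mol in electronic energy above the minimum at the reactant end of the path at M06-2X/def2-TZVP//B3LYP-D3(BJ)/def2-SVP in the gas phase. For this height, the blind forecast of 62.0 kcal/mol for the barrier in electronic energy above the minimum at the reactant end of the path at M06-2X/def2-TZVP//B3LYP-D3(BJ)/def2-SVP in the gas phase came out 3.0 kcal/mol too low.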